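Start with what hangs on the reacting atoms. The first molecule is `Cl[C:9]#[N+:4][O-:6]`: a chlorine on C9, C9 triple-bonded to N4, a formal plus on N4, and a formal minus on O6 at the far end. The second is `CO[C:8]1=[CH:1]CCCC1`, a six-membered carbon ring with a double bond between C8 and C1. C8 carries the methoxy group and a ring methylene. C1 carries one hydrogen and a ring methylene.

The two ends of the three-atom unit can meet the two ends of the double bond in two ways. One path joins C9 to C1 and O6 to C8, which puts the methoxy-bearing carbon at oxygen: `Cl[C:9]#[N+:4][O-:6].CO[C:8]1=[CH:1]CCCC1>>CO[C@:8]12CCCC[C@H:1]1[C:9](Cl)=[N:4][O:6]2`. The other joins C9 to C8 and O6 to C1, which puts the methoxy-bearing carbon at carbon: `Cl[C:9]#[N+:4][O-:6].CO[C:8]1=[CH:1]CCCC1>>CO[C@:8]12CCCC[C@H:1]1[O:6][N:4]=[C:9]2Cl`. Two bonds form on either path. As drawn, C9-N4 drops to a double bond and C1-C8 drops to a single bond, and the chlorine stays on C9. At the transition state of either path, the reacting atoms form a ring of five atoms.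

Next, what a forecaster with only the structures would make of the fork. The forecaster reasoned that the chlorine and the positive nitrogen would both withdraw from C9, and that O6 would act as the nucleophilic end. The forecaster reasoned that the methoxy group would donate into the double bond, and that C1 would become the nucleophilic end. C8 would then be the electrophilic end. The forecaster reasoned that complementary ends should pair, which would put C9 onto C1 and O6 onto C8. The forecaster thought that C9 with its chlorine should also bond to C1, and that the slender oxygen should take C8. The forecaster argued that the other path would invert both the electronic match and the placing of the groups. The forecaster expected that the path with the methoxy-bearing carbon at oxygen would have the lower barrier. The forecaster guessed a single figure for the gap between the two barriers.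

The level is ωB97M-V/def2-TZVP//B3LYP-D3(BJ)/def2-SVP in the gas phase and the energies are given in electronic energy, unless something else is named; a barrier is counted from the separated molecules. The blind forecast that the methoxy-bearing carbon at oxygen path would have the lower barrier holds: the barrier in electronic energy above the separated molecules at ωB97M-V/def2-TZVP//B3LYP-D3(BJ)/def2-SVP in the gas phase on the methoxy-bearing carbon at carbon path, 12.8 kcal/mol, is higher than that on the methoxy-bearing carbon at oxygen path, 10.2 kcal/mol. On the size of the gap, the blind forecast of 4.0 kcal/mol for the gap by which the methoxy-bearing carbon at oxygen path would lie below the other, both barriers taken in electronic energy above the separated molecules at ωB97M-V/def2-TZVP//B3LYP-D3(BJ)/def2-SVP in the gas phase, came out 1.4 kcal/mol too large, which counts as a hit.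

Now the transition states themselves. By bond order is meant the Wiberg bond order in the IAO basis, at B3LYP-D3(BJ)/def2-SVP. How far have the new bonds come where the methoxy-bearing carbon ends up at oxygen? Here, C9-C1 has made 24% of its change in bond order at the transition state of the methoxy-bearing carbon at oxygen path, and O6-C8 has made 11% of its change in bond order. The two forming bonds have made 18% of their change in bond order on average. This saddle point comes with a synchronicity of 0.63 at the transition state of the methoxy-bearing carbon at oxygen path.

Same questions for the path where the methoxy-bearing carbon ends up at carbon. C9-C8 has made 28% of its change in bond order at the transition state of the methoxy-bearing carbon at carbon path, and O6-C1 has made 23% of its change in bond order. The two forming bonds have made 26% of their change in bond order on average. That saddle point comes with a synchronicity of 0.91 at the transition state of the methoxy-bearing carbon at carbon path.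

With both barriers on the table, the methoxy-bearing carbon at oxygen path is favoured over the methoxy-bearing carbon at carbon path, of the paths computed. The barrier in electronic energy above the separated molecules at ωB97M-V/def2-TZVP//B3LYP-D3(BJ)/def2-SVP in the gas phase of the methoxy-bearing carbon at oxygen path lies 2.6 kcal/mol below that of the methoxy-bearing carbon at carbon path.

What differs between the two saddle points? Take the extent of bond change: the mean share of their change in bond order that the two forming bonds have made at the transition state of the methoxy-bearing carbon at carbon path, 26%, is larger than that at the transition state of the methoxy-bearing carbon at oxygen path, 18%. Then the synchronicity: the synchronicity at the transition state of the methoxy-bearing carbon at oxygen path, 0.63, is smaller than that at the transition state of the methoxy-bearing carbon at carbon path, 0.91. On the position along the reaction, the transition state is early in both paths.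

The two products are `CO[C@]12CCCC[C@H]1C(Cl)=NO2` and `CO[C@]12CCCC[C@H]1ON=C2Cl`. Going from the starting molecules to these, the reaction energy in electronic energy between the separate, relaxed molecules of the two sides at ωB97M-V/def2-TZVP//B3LYP-D3(BJ)/def2-SVP in the gas phase on the methoxy-bearing carbon at carbon path, -57.1 kcal/mol, is higher than that on the methoxy-bearing carbon at oxygen path, -64.8 kcal/mol. One more pair of barriers to note down: the barrier in electronic energy above the separated molecules at B3LYP-D3(BJ)/def2-SVP in the gas phase on the methoxy-bearing carbon at oxygen path, 4.1 kcal/mol, is lower than that on the methoxy-bearing carbon at carbon path, 6.5 kcal/mol.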